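I start with what is drawn. The cyclopentyl member runs `C1CCC([S@@:3]([CH2:1][CH:2]=[CH2:6])=[O:4])C1>>C1CCC([S:3][O:4][CH2:6][CH:2]=[CH2:1])C1`. S3 carries O4, the cyclopentyl ring and the allyl chain through C1. The other member begins as `COC(=O)c1ccc([S@:3]([CH2:1][CH:2]=[CH2:6])=[O:4])cc1`. Its S3 carries a 4-(methoxycarbonyl)phenyl ring, and every reacting atom keeps its label. That ring is the one change. It stands directly on S3, an atom that gives up a bond in this step.

Now the bonds, one at a time. C6-O4 forms. C1-S3 breaks. C2-C1 rises to a double bond. C6-C2 drops to a single bond. S3-O4 drops to a single bond. So the allyl chain ends up joined to O4 through its far end, and S3 stays bonded to O4. Five atoms make up the ring at the transition state: S3, O4, C6, C2 and C1.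

What would the change do? The forecaster reasoned that sulfur would carry less positive charge at the transition state than in the reactant. It expected a group that stabilizes positive charge on sulfur to raise the barrier. It expected a group that accepts density from sulfur to lower it. The forecaster pictured the cyclopentyl ring as a donor that would hold the reactant low. It thought the ester-bearing ring would destabilize the reactant and pass lone-pair density from sulfur on to the carbonyl. The forecaster concluded that the 4-(methoxycarbonyl)phenyl member would have the lower barrier. It guessed a size for the gap as well.

Unless something else is named, an energy here is an electronic energy at ωB97M-V/def2-TZVP on geometries from B3LYP-D3(BJ)/def2-SVP in the gas phase and a barrier is counted from the reactant at its lowest located minimum. The blind forecast that the 4-(methoxycarbonyl)phenyl member would have the lower barrier holds: the barrier in electronic energy above the reactant at its lowest located minimum at ωB97M-V/def2-TZVP//B3LYP-D3(BJ)/def2-SVP in the gas phase for the 4-(methoxycarbonyl)phenyl member, 23.9 kcal/mol, is lower than that for the cyclopentyl member, 25.5 kcal/mol. On the size of the gap, the blind forecast of 2.5 kcal/mol for the gap by which the 4-(methoxycarbonyl)phenyl member would lie below the other, both barriers taken in electronic energy above the reactant at its lowest located minimum at ωB97M-V/def2-TZVP//B3LYP-D3(BJ)/def2-SVP in the gas phase, came out 0.9 kcal/mol too large, which counts as a hit. Member against member, the barrier in electronic energy above the reactant at its lowest located minimum at ωB97M-V/def2-TZVP//B3LYP-D3(BJ)/def2-SVP in the gas phase of the cyclopentyl member lies 1.6 kcal/mol above that of the 4-(methoxycarbonyl)phenyl member.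

Now I look at each transition state. I fix one convention for that: by bond order is meant the Wiberg bond order in the IAO basis, by charge the IAO charge, at B3LYP-D3(BJ)/def2-SVP. The transition state is central in both members.

The changed group stands on S3. I go to the breaking bond there, then to the atoms around it. The two members are about the same in the C1-S3 distance, the charge on C6, the charge on C1 and the charge on O4, all at the transition state. I stay at S3 itself. What charge does it carry in each member? The charge on S3 at the transition state of the 4-(methoxycarbonyl)phenyl member, 0.71 e, is more positive than that at the transition state of the cyclopentyl member, 0.64 e.

Now I ask how evenly each member changes its two bonds. At the transition state of the cyclopentyl member, C1-S3 is further along than C6-O4. C1-S3 is further along than C6-O4 at the transition state of the 4-(methoxycarbonyl)phenyl member.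

I want the end of the step too. Here the calculation has it that the reaction energy in electronic energy between the reactant and the product, each at its lowest located minimum at ωB97M-V/def2-TZVP//B3LYP-D3(BJ)/def2-SVP in the gas phase for the 4-(methoxycarbonyl)phenyl member, 0.0 kcal/mol, and that for the cyclopentyl member, 0.5 kcal/mol, are about the same.

One bond is still open: the forming bond at O4. In the optimised structures, C6-O4 at the transition state of the cyclopentyl member, 2.06 Å, is shorter than that bond at the transition state of the 4-(methoxycarbonyl)phenyl member, 2.13 Å. Does the C6-O4 distance at the transition state go along with the barrier here?

In this pair the lower barrier in electronic energy above the reactant at its lowest located minimum at ωB97M-V/def2-TZVP//B3LYP-D3(BJ)/def2-SVP in the gas phase goes with the longer C6-O4 distance at the transition state.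

One comparison remains. The barrier in electronic energy above the reactant at its lowest located minimum at B3LYP-D3(BJ)/def2-SVP in the gas phase for the cyclopentyl member, 14.3 kcal/mol, is higher than that for the 4-(methoxycarbonyl)phenyl member, 10.9 kcal/mol.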